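I start with the drawing alone: `C/[N+:4]([CH2-:3])=[CH:5]/[C:8](C)=[O:10].FC(F)C[C:1]#[CH:6]>>C[N:4]1[CH2:3][C:1](CC(F)F)=[CH:6][C@H:5]1[C:8](C)=[O:10]`. The forecaster reasoned that the ylide is the electron-rich partner here. As drawn, from left to right, this step is a 1,3-dipolar cycloaddition of an azomethine ylide to an alkyne. Partner A is `[CH2-:3]/[N+:4](C)=[CH:5]\[C:8](C)=[O:10]`, which bears C3, N4, C5, C8 and O10, and partner B is `[CH:6]#[C:1]CC(F)F`, which bears C1 and C6.

I read the atoms off one by one. C3 is the bare methylene end of the ylide. C5 is the other end, and it bears the acetyl group, which holds C8 and O10. N4 sits between these two ends and carries a methyl group. C1 is the internal alkyne carbon, with the chain that ends in the difluoromethyl group. C6 is the terminal alkyne carbon. Two bonds form: C5-C6 and C3-C1. C6-C1 is drawn triple on the left and double on the right, and N4-C5 goes from double to single. The product holds a five-membered ring.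

Now I follow the forecaster's line on the height of the barrier. The forecaster reasoned that the alkyne carries only an alkyl chain, so it would be neither strongly activated nor deactivated. The forecaster expected the alkyne to lose little in distortion and the ylide to be preorganized, and both should keep the barrier down. The acetyl group would stabilize the reactant ylide, and that should push the barrier up. The forecaster judged that a figure could be named from those two pulls.

Next come the contacts. The forecaster reasoned that the acetyl group on C5 drains density from that end, so C3 would be the nucleophilic terminus. It reasoned that C3 carries no substituent, so C3-C1 should be the shorter contact. It reasoned that charge at C5 spreads onto O10, so C5-C6 should be the longer contact. Both contacts should be long and the alkyne carbons should barely pyramidalize. The forecaster concluded that the transition state would be early.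

I commit to the computed path now, one question at a time. The path runs in one stage. The saddle point carries a single imaginary frequency of 344i cm-1.

I take the contact at the terminal carbon. The optimised structure has a C5-C6 distance of 2.49 Å at the transition state. The forecast of 2.45 Å for C5-C6 came out 0.04 Å too short, which counts as a hit.

Then the contact at the internal carbon. The same structure has a C3-C1 distance of 2.30 Å. The forecast of 2.28 Å for C3-C1 came out 0.02 Å too short, which counts as a hit.

Where do these contacts end up? The closed ring has a C5-C6 distance of 1.51 Å at the product end of the path and a C3-C1 distance of 1.51 Å.

How far along is the bonding at the saddle point? By bond order is meant the Wiberg bond order in the IAO basis, by charge the IAO charge, at B3LYP-D3(BJ)/def2-SVP. The two new bonds stand at a bond order of 0.21 for C5-C6 at the transition state and a bond order of 0.28 for C3-C1. The alkyne and ylide frame carries a bond order of 2.57 for C6-C1 and a bond order of 1.39 for C3-N4. The acetyl arm carries a bond order of 1.15 for C5-C8 and a bond order of 1.69 for C8-O10. C5-C6 has covered 21% of the way to its product bond order, and C3-C1 has covered 27% of the way to its product bond order. On average the two forming bonds stand at 24% of their change in bond order. The blind forecast that the transition state would be early holds: the transition state is early.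

Now the energy. The setting, unless another is named: electronic energy, ωB97M-V/def2-TZVP//B3LYP-D3(BJ)/def2-SVP, the gas phase, with a barrier measured from the separated molecules. Each partner pays to reach its shape at the saddle point. Partner A needs 8.9 kcal/mol of electronic energy to distort partner A into its transition-state shape at B3LYP-D3(BJ)/def2-SVP in the gas phase. Partner B needs 8.9 kcal/mol of electronic energy to distort partner B into its transition-state shape at B3LYP-D3(BJ)/def2-SVP in the gas phase. Against that stands an electronic interaction energy of -14.9 kcal/mol between the two distorted partners at the transition state at B3LYP-D3(BJ)/def2-SVP in the gas phase. The 8.9 kcal/mol of electronic energy to distort partner A, the 8.9 kcal/mol of electronic energy to distort partner B and the electronic interaction energy of -14.9 kcal/mol between them add up to the barrier of 2.9 kcal/mol in electronic energy above the separated molecules at B3LYP-D3(BJ)/def2-SVP in the gas phase.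

I also want the far end of the path. The step as a whole comes to a reaction energy of -72.1 kcal/mol in electronic energy between the separate, relaxed molecules of the two sides at ωB97M-V/def2-TZVP//B3LYP-D3(BJ)/def2-SVP in the gas phase.

The last question is how high the pass stands across the methods. The barrier in electronic energy above the separated molecules in the gas phase, always with the saddle point and the minima on both sides as optimised at B3LYP-D3(BJ)/def2-SVP, comes to 2.9 kcal/mol at B3LYP-D3(BJ)/def2-SVP, 4.0 kcal/mol at PBE0-D3(BJ)/def2-TZVP, 6.3 kcal/mol at ωB97X-D/6-311+G(d,p), 5.0 kcal/mol at ωB97X-D/def2-SVP and 5.9 kcal/mol at ωB97M-V/def2-TZVP. The blind forecast of 12.0 kcal/mol for the barrier in electronic energy above the separated molecules at ωB97M-V/def2-TZVP//B3LYP-D3(BJ)/def2-SVP in the gas phase came out 6.1 kcal/mol too high.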